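Which bonds have to be made and broken in `CCC/[N:8]=[C:1](\C)[O:4][c:7]1ccccc1>>CCC[N:8]([C:1](C)=[O:4])[c:7]1ccccc1`, and what is the barrier of the step? The step drawn here, read from left to right, is a Chapman rearrangement. C7-N8 has to be made and C7-O4 has to be broken. The reactant is an imidate: C1 bears a methyl group, a double bond to N8 and a single bond to O4. N8 carries an unbranched propyl chain as its other substituent. O4 links C1 to C7, a carbon of an unsubstituted six-membered benzene ring. C7 bears no hydrogen, and each of its two ring neighbours bears one. O4 and N8 are the two ends of a chain of three atoms with C1 between them, and C7 passes from O4 to N8. C1-N8 drops to a single bond. O4-C1 rises to a double bond. The product is an amide: N8 is bonded to three carbons, namely C1, C7 and the methylene end of the propyl chain, and O4 is a carbonyl oxygen bonded to C1 alone. One molecule stands on each side of the arrow, and the two are isomers. No structure was relaxed in a solvent model: each such model acts on the gas-phase geometries as they are; the level is B3LYP-D3(BJ)/def2-SVP throughout, and the kind of energy is electronic; the zero of every barrier is the reactant at its lowest located minimum. In the gas phase this step's barrier is 40.8 kcal/mol; in a conductor-like polarizable continuum model of toluene it is 39.0 kcal/mol, and the shift is -1.8 kcal/mol. Across the 151 steps counted in this class, the median shift of the barrier is -1.1 kcal/mol; eight of ten lie between -1.9 kcal/mol and -0.6 kcal/mol; this step is one of the counted; it lies within that span. As for a further step of this class, its barrier in the gas phase less 1.1 kcal/mol stands for the one in the conductor-like model of toluene, in most cases within 0.8 kcal/mol (so far does the span reach from its median); the margin tells how well the one medium's barrier can stand in for the other's, nothing on the continuum model's accuracy; with 0.8 kcal/mol of margin on 1.1 kcal/mol, eight cases of ten share the sign of the shift, while its size runs from -1.9 kcal/mol to -0.6 kcal/mol. Taking this step as the case, 40.8 kcal/mol less 1.1 kcal/mol is 39.7 kcal/mol; computed in the conductor-like model of toluene, the barrier is 39.0 kcal/mol; the two lie 0.7 kcal/mol apart, inside the margin; the barrier in the gas phase, left as it is, lies 1.8 kcal/mol from the value computed in the conductor-like model of toluene.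

How often such an estimate holds was counted on some computed cases of the class; for further cases it may hold less often.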